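The groups on the reacting atoms can be read directly from the reaction as drawn, `CC(C)C[C:6](/[CH:1]=[N:4]/C)=[N+:7]=[N-:3]>>CC(C)C[c:6]1[cH:1][n:4](C)[n:3][n:7]1`. The reactant `C/[N:4]=[CH:1]/[C:6](CC(C)C)=[N+:7]=[N-:3]` carries two functional groups on neighbouring carbons. C6 is the diazo carbon: it bears the isobutyl group, it is bonded to C1, and it is doubly bonded to N7. C1 is the imine carbon, and its one substituent outside the backbone is a hydrogen. N4, the imine nitrogen, bears a methyl group, and this group stays on N4 through to the product. N7 is the central atom of the diazo unit and carries the formal positive charge; N3 is its terminal atom and carries the formal negative charge. Read along the backbone, the five atoms N3, N7, C6, C1 and N4 form an open chain whose two ends, N3 and N4, are both nitrogen. The isobutyl group stands outside this chain, joined to C6 through its methylene end, and none of its bonds changes.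

The product is `CC(C)C[c:6]1[cH:1][n:4](C)[n:3][n:7]1`. It is a five-membered triazole ring of three adjacent nitrogens and two carbons, and it bears no formal charges. Joining the two ends of the chain gives that ring: N4-N3 is the one new bond, and nothing leaves, so reactant and product are isomers. In the product the methyl group stands on N4, next to N3, and the isobutyl group stands on C6, next to N7, while C1 keeps its hydrogen and lies between C6 and N4. The question for this step is how high its saddle point lies.

Energies are electronic, at B3LYP-D3(BJ)/def2-SVP; the barrier is counted from the minimum at the reactant end of the path; each number in a solvent rests on single points at the gas-phase geometries and is set against the gas phase; 0.5 kcal/mol or less counts as about the same. For the closure of N4-N3 the calculation finds a barrier of 7.8 kcal/mol in the gas phase. In the conductor-like model acetonitrile raises the barrier by 0.3 kcal/mol and toluene raises it by 0.2 kcal/mol: both count as about the same as in the gas phase. In SMD acetonitrile lowers the barrier by 0.2 kcal/mol and toluene lowers it by 0.5 kcal/mol: both count as about the same as in the gas phase. Between the conductor-like model and SMD the barrier differs most for toluene: by 0.7 kcal/mol, SMD's being the lower. The charges are IAO charges. The labelled atoms are the imine carbon C1, the imine nitrogen N4, the diazo carbon C6 and the diazo nitrogens N7 and N3: at them N4-N3 forms, C1-C6 gains double-bond character, N4-C1 and C6-N7 drop to single bonds and N7-N3 changes its bond order. At the transition state the labelled atoms bear 0.24 e less charge, signs aside, than at the reactant end of the path. Of every 100 steps computed alike whose labelled atoms bear over 0.10 e less charge, signs aside, at the transition state, acetonitrile in the conductor-like model lowers the barrier in 30, leaves it about the same in 35 and raises it in 35: this step is one of the 35 with about the same barrier; in SMD acetonitrile leaves this step's barrier about the same.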